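`CC[C:8](CC#N)([CH2:5]C)[S@:2](C)=[O:3]>>CC/[C:8](CC#N)=[CH:5]/C.C[S:2][OH:3]`

`CC[C:8](CC(F)(F)F)([CH2:5]C)[S@@:2](C)=[O:3]>>CC/[C:8](CC(F)(F)F)=[CH:5]/C.C[S:2][OH:3]`

Read from left to right, both reactions drawn here are of one class: each is a sulfoxide syn elimination.

The cyano member and the trifluoromethyl member share one reacting framework. In each, the quaternary carbon C8 carries two ethyl groups, a substituted methylene carbon, and the sulfur S2 of a sulfoxide, which bears a methyl group and the oxygen O3. C5 is the methylene carbon of one of the two ethyl groups, and H5 is one of its hydrogens. The bond changes are the same in both reactions: H5-O3 forms, H5-C5 breaks, C8-S2 breaks, S2-O3 drops to a single bond, and C5-C8 rises to a double bond. The one group that is changed stands on the substituted methylene carbon: a cyano group in the cyano member, a trifluoromethyl group in the trifluoromethyl member. That methylene carbon is bonded to C8 and neither forms nor breaks a bond, which places each group on an atom next to a reacting atom. One product of each reaction is an alkene with a methyl group on C5 and, on C8, the remaining ethyl group and the group-bearing methylene carbon. The other product, common to both, is methanesulfenic acid, in which S2 keeps its methyl group and O3 carries the former H5.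

A barrier means, for both members, the height above the reactant at its lowest located minimum; electronic energy and the gas phase apply to every barrier here; no structure is optimised anew for either level: the geometries are those of B3LYP-D3(BJ)/def2-SVP; at 1.0 kcal/mol or less a gap counts as too close to call.

The cyano member comes to a barrier of 33.1 kcal/mol at M06-2X/def2-TZVP, the trifluoromethyl member to one of 31.7 kcal/mol; between the two lies a gap of 1.4 kcal/mol, the trifluoromethyl member being the lower.

The barriers at ωB97M-V/def2-TZVP are 34.1 kcal/mol for the cyano member and 33.0 kcal/mol for the trifluoromethyl member; between the two lies a gap of 1.1 kcal/mol, the trifluoromethyl member being the lower.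

Between M06-2X/def2-TZVP and ωB97M-V/def2-TZVP the two barriers move by +1.0 kcal/mol (the cyano member) and +1.3 kcal/mol (the trifluoromethyl member); the gap, the trifluoromethyl member's barrier less the cyano member's, goes from -1.4 kcal/mol to -1.1 kcal/mol: a move of 0.3 kcal/mol.

Over 71 counted pairs, made of 85 reactions of this class, a gap moves by 0.2 kcal/mol in the median where a barrier moves by 1.5 kcal/mol (sizes alone), and by 0.4 kcal/mol or less in eight pairs of ten; of the 45 pairs with a called gap at M06-2X/def2-TZVP the order is the same at ωB97M-V/def2-TZVP for 43, the other way round for none and too close to call for 2; this pair is one of those counted.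

Should a further pair of this class come up, carry the gap over from M06-2X/def2-TZVP to ωB97M-V/def2-TZVP unchanged and allow 0.4 kcal/mol, which covers eight cases of ten; against a gap's 0.2 kcal/mol, a barrier's own median move is 1.5 kcal/mol: twice as much or more; none of these numbers says how accurate either level is.

For this pair the gap's move is 0.3 kcal/mol: within the 0.4 kcal/mol that covers eight cases of ten; the pair's order holds: the trifluoromethyl member has the lower barrier at M06-2X/def2-TZVP and at ωB97M-V/def2-TZVP.

How often such an estimate holds was counted on some computed cases of the class; for further cases it may hold less often.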